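Start with the drawing. In `CCOC(=O)C[CH2:8][N+:3]#[C-:2]` the isocyano group sits on a plain methylene carbon, C8: N3 is bonded to C8 and carries a formal plus charge, while C2 is the terminal carbon, triple-bonded to N3, with a formal minus charge. Next to C8 stands a second methylene, and that one carries the carbonyl carbon of the ethyl ester. In `CCOC(=O)C[CH2:8][C:2]#[N:3]` the chain ends in a cyano group instead: C2 is bonded to C8, N3 is the outer atom, and both formal charges are gone. So two bonds change: C8-C2 forms and C8-N3 breaks. The ester group keeps all its bonds.

As drawn, from left to right, this step is a rearrangement of an isocyanide to a nitrile.

As a synthetic chemist I want to know the height of the saddle point between those two structures. That saddle point was optimised at B3LYP-D3(BJ)/def2-SVP, along with the minima on both sides, and each other level here is a single point on those geometries. How high is the saddle point? How far does that height differ from one level to another? The level is B3LYP-D3(BJ)/def2-SVP in the gas phase and the energies are given in electronic energy, unless something else is named; a barrier is counted from the reactant at its lowest located minimum.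

I take the differences first, the way I would look at a batch against a reference sample. Keep the basis set of the geometry's own level, and the calculation tells us that going from B3LYP-D3(BJ)/def2-SVP to B3LYP/def2-SVP//B3LYP-D3(BJ)/def2-SVP, in electronic energy in the gas phase, moves the barrier, counted from the reactant at its lowest located minimum, by 0.4 kcal/mol, which counts as about the same. On that basis set again, going from B3LYP-D3(BJ)/def2-SVP to PBE0-D3(BJ)/def2-SVP//B3LYP-D3(BJ)/def2-SVP, in electronic energy in the gas phase, moves the barrier, counted from the reactant at its lowest located minimum, by 0.1 kcal/mol, which counts as about the same. Now come two levels that share a different basis set. In the calculation, going from B3LYP-D3(BJ)/def2-SVP to B3LYP/6-31G(d)//B3LYP-D3(BJ)/def2-SVP, in electronic energy in the gas phase, lowers the barrier, counted from the reactant at its lowest located minimum, by 3.9 kcal/mol (this shift includes the effect of dropping the dispersion correction). On that same basis set, going from B3LYP-D3(BJ)/def2-SVP to M06-2X/6-31G(d)//B3LYP-D3(BJ)/def2-SVP, in electronic energy in the gas phase, lowers the barrier, counted from the reactant at its lowest located minimum, by 4.2 kcal/mol. The remaining level has a basis set of its own, and here going from B3LYP-D3(BJ)/def2-SVP to ωB97X-D/6-311+G(d,p)//B3LYP-D3(BJ)/def2-SVP, in electronic energy in the gas phase, lowers the barrier, counted from the reactant at its lowest located minimum, by 3.8 kcal/mol.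

Now the heights themselves, in the same sequence. The reference point is a barrier of 43.8 kcal/mol in electronic energy above the reactant at its lowest located minimum at B3LYP-D3(BJ)/def2-SVP in the gas phase. Taking the levels in turn, the step has a barrier of 43.4 kcal/mol in electronic energy above the reactant at its lowest located minimum at B3LYP/def2-SVP//B3LYP-D3(BJ)/def2-SVP in the gas phase. Beside that stands a barrier of 43.9 kcal/mol in electronic energy above the reactant at its lowest located minimum at PBE0-D3(BJ)/def2-SVP//B3LYP-D3(BJ)/def2-SVP in the gas phase. The next pair opens with a barrier of 39.9 kcal/mol in electronic energy above the reactant at its lowest located minimum at B3LYP/6-31G(d)//B3LYP-D3(BJ)/def2-SVP in the gas phase. Its partner on that basis set shows a barrier of 39.6 kcal/mol in electronic energy above the reactant at its lowest located minimum at M06-2X/6-31G(d)//B3LYP-D3(BJ)/def2-SVP in the gas phase. The round ends with a barrier of 40.0 kcal/mol in electronic energy above the reactant at its lowest located minimum at ωB97X-D/6-311+G(d,p)//B3LYP-D3(BJ)/def2-SVP in the gas phase.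

What about the two ends of the step, the isocyanide on one side and the nitrile on the other? The geometry's own level gives a reaction energy in electronic energy between the separate, relaxed molecules of the two sides at B3LYP-D3(BJ)/def2-SVP in the gas phase that comes to -20.3 kcal/mol. On the same basis set come a reaction energy in electronic energy between the separate, relaxed molecules of the two sides at B3LYP/def2-SVP//B3LYP-D3(BJ)/def2-SVP in the gas phase that comes to -21.0 kcal/mol and a reaction energy in electronic energy between the separate, relaxed molecules of the two sides at PBE0-D3(BJ)/def2-SVP//B3LYP-D3(BJ)/def2-SVP in the gas phase that comes to -21.4 kcal/mol. The next pair of levels gives a reaction energy in electronic energy between the separate, relaxed molecules of the two sides at B3LYP/6-31G(d)//B3LYP-D3(BJ)/def2-SVP in the gas phase that comes to -23.0 kcal/mol and a reaction energy in electronic energy between the separate, relaxed molecules of the two sides at M06-2X/6-31G(d)//B3LYP-D3(BJ)/def2-SVP in the gas phase that comes to -21.5 kcal/mol. This round ends with a reaction energy in electronic energy between the separate, relaxed molecules of the two sides at ωB97X-D/6-311+G(d,p)//B3LYP-D3(BJ)/def2-SVP in the gas phase that comes to -21.9 kcal/mol.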